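In the reaction `CC(=O)[N-:8]/[N+:2](C)=[N:7]/C.c1csc([C:5]#[CH:1])c1>>CC(=O)[N:8]1[N:2](C)[N:7](C)[CH:1]=[C:5]1c1cccs1`, an acetyl group sits on N8 of the azimine, and N8 carries the formal negative charge. Its neighbour N2 bears a methyl group and the formal positive charge. N7, joined to N2 by a double bond, bears a second methyl group. In the alkyne, C1 carries one hydrogen, and C5 carries a thiophene ring, attached through the ring carbon next to sulfur. As drawn, from left to right, this step is a 1,3-dipolar cycloaddition of an azimine to an alkyne. The azimine brings the three-nitrogen chain N8, N2, N7, with N8 and N7 as its ends, and the alkyne brings its two carbons, C1 and C5. Each end of the chain meets one alkyne carbon. N7 bonds to C1, the carbon with the hydrogen, and N8 bonds to C5, the carbon with the thiophene ring. The two bonds that form are therefore N7-C1 and N8-C5. In the same step, N7-N2 drops to a single bond. C1-C5, a triple bond in the alkyne, is a double bond in the product. As drawn, no bond breaks and no atom leaves, and both reactants end up whole in one molecule, `CC(=O)[N:8]1[C:5](c2cccs2)=[CH:1][N:7](C)[N:2]1C`. New in it is a five-membered ring of N8, N2, N7, C1 and C5, which carries no formal charge on any atom. The acetyl group on N8 and the thiophene ring on C5 now stand on neighbouring ring atoms, as do the methyl group on N7 and the hydrogen on C1, and the methyl groups on N2 and N7 are neighbours as well. Both barriers count from the separated molecules, at B3LYP-D3(BJ)/def2-SVP in the gas phase, with geometries and harmonic frequencies of that level; in this class two molecules meet at the saddle point. Added here is the change in zero-point energy, the energy that a molecule's vibrations keep even at absolute zero. In electronic energy 5.9 kcal/mol, with zero-point energy 6.9 kcal/mol: this reaction's correction comes to +1.0 kcal/mol. Over 338 counted reactions of the class: a median of +1.0 kcal/mol, +0.7 kcal/mol to +1.3 kcal/mol for four in five. Among these reactions a correction of +1.0 kcal/mol brought the electronic barrier to the one with zero-point energy, within a margin of 0.3 kcal/mol, in at least four cases in five. For this reaction the sum is 6.9 kcal/mol, the computed barrier 6.9 kcal/mol: a gap of 0.0 kcal/mol, inside the margin. With the geometries unchanged, a better level, ωB97M-V/def2-TZVP, gives this step an electronic barrier of 14.8 kcal/mol.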